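Which bonds have to be made and broken in `COC(OC)[CH2:8][C:3](=O)[CH:6]=[N+:1]=[N-:4]>>COC(OC)[CH2:8][CH:6]=[C:3]=O.[N:1]#[N:4]`?

The step drawn here, read from left to right, is a Wolff rearrangement.

C8-C6 forms. C8-C3 breaks, and C6-N1 breaks.

What carries these bonds in the reactant? The molecule `COC([CH2:8][C:3](=O)[CH:6]=[N+:1]=[N-:4])OC` is a diazo ketone. C3 is a carbonyl carbon joined to C8 and C6. C6 bears one hydrogen and the diazo group, in which N1 carries the formal positive charge and N4 the formal negative charge.

What sits at C8? C8 is a methylene carbon, and its remaining neighbour is a carbon bearing one hydrogen and two methoxy groups.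

What is new in the products? The ketene `COC([CH2:8][CH:6]=[C:3]=O)OC` has C8 on C6, and C3-C6 rises to a double bond. C3 now stands between two double bonds, to C6 and to its oxygen. N1-N4 rises to a triple bond, and N1 and N4 leave as the neutral molecule `N#N`.

Geometries from B3LYP-D3(BJ)/def2-SVP; on them electronic energies in the gas phase, barriers from the reactant at its lowest located minimum.

From B3LYP/def2-SVP to B3LYP-D3(BJ)/def2-SVP this step's barrier goes from 42.8 kcal/mol to 43.4 kcal/mol: by +0.6 kcal/mol. In its class, 107 steps computed alike, the same change comes to 0.0 kcal/mol in the median and to between -0.8 kcal/mol and +0.7 kcal/mol in eight of ten: this step lies inside that span. The class's median move is small, 0.0 kcal/mol, so it is the allowance that counts; what carries over to a next step computed alike is the barrier at B3LYP/def2-SVP plus the class's median, with an allowance of 0.8 kcal/mol, as an estimate of the barrier at B3LYP-D3(BJ)/def2-SVP: eight of ten or more of the counted steps lay inside. Taken as it is, this step's barrier at B3LYP/def2-SVP misses the one at B3LYP-D3(BJ)/def2-SVP by 0.6 kcal/mol; the class's median added gives a sum of 42.8 kcal/mol, 0.6 kcal/mol away: within the allowance. This step is itself among the 107 steps counted. B3LYP-D3(BJ)/def2-SVP puts this step's barrier too high: on the same geometries ωB97M-V/def2-TZVP gives 32.3 kcal/mol.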